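Start at the reactant end, with every bond still as drawn. The reactant is `CC(=O)[c:5]1[cH:4]cc[c:1]([O:2][CH2:8][CH:11]=[CH2:10])[cH:3]1`: a six-membered carbon ring that carries an acetyl group on C5 and an allyl ether on C1. The ether oxygen O2 links C1 to the methylene carbon C8, C8 is joined to C11, and C11 is doubly bonded to the terminal carbon C10. C3 is the ring carbon that stands between C1 and C5, and it bears a hydrogen.

The product is `CC(=O)[C:5]1=[CH:4]C=C[C:1](=[O:2])[C@@H:3]1[CH2:10][CH:11]=[CH2:8]`. What has to happen to get there can be read off the two drawings. C3-C10 forms. O2-C8 breaks. C1-O2 rises to a double bond, and a ketone stands where the ether was. C8-C11 rises to a double bond, while C11-C10 drops to a single bond, so the allyl group arrives on the ring turned end for end. C3 becomes a carbon with four single bonds and a stereocentre. The atoms C3, C1, O2, C8, C11 and C10 make up the ring of six in which all this takes place, and the calculation has that ring as a boat at the transition state. C5 and C4 lie outside it.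

A drawing says nothing on timing or cost. Three things have to be known. Do the breaking and the forming bond change in one stage, and in which order? Where on the path does the transition state lie? How high is the barrier?

Any word on how far a bond has come needs a measure: the bond orders are of Wiberg's kind, in the IAO basis. On the number of stages, the path runs in one stage. On the sequence, along the path O2-C8 changes before C3-C10.

Energies need a convention as well: barriers are counted from the minimum at the reactant end of the path; unless something else is named they are given in electronic energy, in the gas phase, at B3LYP-D3(BJ)/def2-SVP.

Now a look into the middle of the path, where the allyl group is held by both C3 and O2. What are the two distances and bond orders there, and what has been paid? The calculation finds that at 49% of the stretch of the path in which the bonds change the electronic energy at B3LYP-D3(BJ)/def2-SVP in the gas phase is 36.0 kcal/mol above the minimum at the reactant end of the path, with C3-C10 at 2.31 Å (bond order 0.27), O2-C8 at 2.11 Å (0.34).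

Is that the top? As for the saddle point, the transition state comes at 56% of the stretch of the path in which the bonds change. Its height is a barrier in electronic energy above the minimum at the reactant end of the path at B3LYP-D3(BJ)/def2-SVP in the gas phase that comes to 36.4 kcal/mol. A sceptic asks at once what a second functional and a second basis make of the same geometry, and the reply is a barrier in electronic energy above the minimum at the reactant end of the path at ωB97M-V/def2-TZVP//B3LYP-D3(BJ)/def2-SVP in the gas phase that comes to 43.4 kcal/mol.

What remains is the product end of the stretch. There the things to look at are the length of C3-C10, what bond order is still found between O2 and C8, and where the energy stands once the ring has given up its drawn pattern of alternating bonds for a dienone. In the computed path, at 100% of the stretch of the path in which the bonds change the electronic energy at B3LYP-D3(BJ)/def2-SVP in the gas phase is 22.5 kcal/mol above the minimum at the reactant end of the path, with C3-C10 at 1.67 Å (bond order 0.86), O2-C8 at 2.53 Å (0.03).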